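The bonds to look at in `C[C@@H:5]1[O:7][CH:6]=[C:1]1c1cccnc1>>C/[CH:5]=[C:1](\c1cccnc1)[CH:6]=[O:7]` are these: O7-C5 breaks, O7-C6 rises to a double bond, C1-C5 rises to a double bond, and C6-C1 drops to a single bond. As drawn, from left to right, this step is a four-electron ring opening of a 2H-oxete. The ring as drawn has four atoms. A methyl group stands on C5, and the pyridine ring stands on C1.

If I want one number for how hard this ring is to open, which number do I take? How far apart do the kinds of energy lie, and how far apart do the levels of theory?

What follows is electronic energy at ωB97M-V/def2-TZVP on geometries from B3LYP-D3(BJ)/def2-SVP in the gas phase wherever nothing else is named, with each barrier counted from the reactant at its lowest located minimum. On that footing, the ring opening has a barrier in electronic energy above the reactant at its lowest located minimum at ωB97M-V/def2-TZVP//B3LYP-D3(BJ)/def2-SVP in the gas phase that comes to 26.5 kcal/mol.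

That figure is for a molecule with its vibrations left out, so the vibrations are the place to start. With zero-point energy counted, the opening has a barrier in electronic energy with zero-point energy above the reactant at its lowest located minimum at ωB97M-V/def2-TZVP//B3LYP-D3(BJ)/def2-SVP in the gas phase that comes to 24.6 kcal/mol. The enthalpy version of the same saddle point shows a barrier in enthalpy above the reactant at its lowest located minimum at ωB97M-V/def2-TZVP//B3LYP-D3(BJ)/def2-SVP in the gas phase that comes to 24.7 kcal/mol. Moving on to free energy, the calculation arrives at a barrier in free energy (harmonic, 1 atm) above the reactant at its lowest located minimum at ωB97M-V/def2-TZVP//B3LYP-D3(BJ)/def2-SVP in the gas phase that comes to 24.4 kcal/mol.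

Soft vibrations call for a word here. The treatment of low modes after Grimme places each vibration's entropy between that of a harmonic oscillator and that of a free rotor, nearer the rotor the softer the vibration, and it keeps zero-point energy and enthalpy harmonic. With that treatment, the opening has a barrier in free energy (low modes after Grimme, 1 atm) above the reactant at its lowest located minimum at ωB97M-V/def2-TZVP//B3LYP-D3(BJ)/def2-SVP in the gas phase that comes to 24.4 kcal/mol. The standard state comes next, with a barrier in free energy (harmonic, 1 M) above the reactant at its lowest located minimum at ωB97M-V/def2-TZVP//B3LYP-D3(BJ)/def2-SVP in the gas phase that comes to 24.4 kcal/mol and a barrier in free energy (low modes after Grimme, 1 M) above the reactant at its lowest located minimum at ωB97M-V/def2-TZVP//B3LYP-D3(BJ)/def2-SVP in the gas phase that comes to 24.4 kcal/mol. Seen as a shift, going from electronic energy to free energy (harmonic, 1 atm) at B3LYP-D3(BJ)/def2-SVP in the gas phase lowers the barrier, counted from the reactant at its lowest located minimum, by 2.1 kcal/mol. Seen the same way, going from electronic energy to free energy (low modes after Grimme, 1 atm) at B3LYP-D3(BJ)/def2-SVP in the gas phase lowers the barrier, counted from the reactant at its lowest located minimum, by 2.0 kcal/mol.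

Now keep the atoms exactly where they are and change only the method used to price them. The barrier in electronic energy above the reactant at its lowest located minimum in the gas phase, always with the saddle point and the minima on both sides as optimised at B3LYP-D3(BJ)/def2-SVP, comes to 23.5 kcal/mol at B3LYP-D3(BJ)/def2-SVP, 29.9 kcal/mol at M06-2X/6-31G(d), 29.0 kcal/mol at M06-2X/def2-TZVP, 26.3 kcal/mol at ωB97X-D/6-311+G(d,p) and 26.5 kcal/mol at ωB97M-V/def2-TZVP. Set against the level of the geometries, in electronic energy in the gas phase, the change from B3LYP-D3(BJ)/def2-SVP to M06-2X/6-31G(d)//B3LYP-D3(BJ)/def2-SVP raises the barrier, counted from the reactant at its lowest located minimum, by 6.4 kcal/mol. Next in the line, in electronic energy in the gas phase, the change from B3LYP-D3(BJ)/def2-SVP to M06-2X/def2-TZVP//B3LYP-D3(BJ)/def2-SVP raises the barrier, counted from the reactant at its lowest located minimum, by 5.5 kcal/mol. Third of the comparisons, in electronic energy in the gas phase, the change from B3LYP-D3(BJ)/def2-SVP to ωB97X-D/6-311+G(d,p)//B3LYP-D3(BJ)/def2-SVP raises the barrier, counted from the reactant at its lowest located minimum, by 2.8 kcal/mol.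

That leaves the far side of the saddle point. The ring is gone there, with a carbonyl made of C6 and O7 and a carbon-carbon double bond between C1 and C5. The step has a reaction energy in electronic energy between the minima at the two ends of the path at B3LYP-D3(BJ)/def2-SVP in the gas phase that comes to -22.4 kcal/mol. It also has a reaction energy in electronic energy between the minima at the two ends of the path at ωB97M-V/def2-TZVP//B3LYP-D3(BJ)/def2-SVP in the gas phase that comes to -20.5 kcal/mol.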